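`[NH:4]=[CH2:8].C#[C:5][CH:7](C)[OH:1]`

Student: How high is the barrier of this step, and how far does the number depend on the level at which it is evaluated?

Tutor: Start with the ring of six atoms that the reacting atoms form at the saddle point: O1, H1, N4, C8, C5 and C7. Now read the two molecules as drawn. The imine `[NH:4]=[CH2:8]` has a double bond between N4 and C8. The alcohol `C#[C:5][CH:7](C)[OH:1]` carries on C7 a methyl group, the hydroxyl group with O1 and H1, and the alkynyl carbon C5. Going round the ring, H1-O1 breaks and N4-H1 forms, so the hydrogen passes from oxygen to nitrogen. C5-C7 breaks and C8-C5 forms, so the alkynyl group passes from C7 to the methylene carbon of the imine. C7-O1 rises to a double bond and C8-N4 drops to a single bond. What leaves the ring is `CC=O` and `C#CCN`.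

Two questions are open. What does a change of level do to the barrier? And what does the energy difference between the two sides come to at each level? The convention comes before any energy: the level is B3LYP-D3(BJ)/def2-SVP in the gas phase and the energies are given in electronic energy, unless something else is named; a barrier is counted from the separated molecules. The saddle point and the minima on both sides were optimised at that level, and every other level is a single point on those structures.

The shifts come before the barriers themselves. For the dispersion term, at B3LYP-D3(BJ)/def2-SVP, in electronic energy, the D3(BJ) dispersion term lowers the barrier, counted from the separated molecules, by 4.7 kcal/mol. Turning to the next level, set against B3LYP-D3(BJ)/def2-SVP, M06-2X/def2-TZVP//B3LYP-D3(BJ)/def2-SVP raises the barrier, counted from the separated molecules, by 10.9 kcal/mol, both in electronic energy in the gas phase. Then, set against B3LYP-D3(BJ)/def2-SVP, ωB97M-V/def2-TZVP//B3LYP-D3(BJ)/def2-SVP raises the barrier, counted from the separated molecules, by 12.2 kcal/mol, both in electronic energy in the gas phase.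

As for the barriers themselves, the barrier in electronic energy above the separated molecules in the gas phase, always with the saddle point and the minima on both sides as optimised at B3LYP-D3(BJ)/def2-SVP, comes to 28.2 kcal/mol at B3LYP-D3(BJ)/def2-SVP, 32.9 kcal/mol at B3LYP/def2-SVP, 39.0 kcal/mol at M06-2X/def2-TZVP and 40.4 kcal/mol at ωB97M-V/def2-TZVP.

Now the two sides of the step. At the geometry's own level the calculation finds a reaction energy of -13.3 kcal/mol in electronic energy between the separate, relaxed molecules of the two sides at B3LYP-D3(BJ)/def2-SVP in the gas phase. With the dispersion term left out there is a reaction energy of -13.7 kcal/mol in electronic energy between the separate, relaxed molecules of the two sides at B3LYP/def2-SVP//B3LYP-D3(BJ)/def2-SVP in the gas phase. The third level yields a reaction energy of -10.5 kcal/mol in electronic energy between the separate, relaxed molecules of the two sides at M06-2X/def2-TZVP//B3LYP-D3(BJ)/def2-SVP in the gas phase. The fourth level comes out with a reaction energy of -11.1 kcal/mol in electronic energy between the separate, relaxed molecules of the two sides at ωB97M-V/def2-TZVP//B3LYP-D3(BJ)/def2-SVP in the gas phase.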